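We start from what the forecaster could see: the two structures, the bonds that change, the level, the medium and the question asked. What it could not see is any number of the calculation. We put the step on the board: `N#Cc1ccc([N:5]=[N+:9]=[N-:4])cc1.C[C:7]#[C:1]C(F)F>>C[c:7]1[n:5](-c2ccc(C#N)cc2)[n:9][n:4][c:1]1C(F)F`. As drawn, from left to right, this step is a 1,3-dipolar cycloaddition of an azide to an alkyne. Partner A is `N#Cc1ccc([N:5]=[N+:9]=[N-:4])cc1`, which bears N4, N5 and N9, and partner B is `C[C:7]#[C:1]C(F)F`, which bears C1 and C7.

Let us read the drawing slowly. N5 carries the aryl ring with its cyano group in the para position, N9 sits in the middle of the azide, and N4 is its terminal nitrogen. On partner B, C7 carries the methyl group and C1 carries the difluoromethyl group. Two bonds form, N5-C7 and N4-C1, and the drawn product is a ring of five atoms.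

Before any number goes up, we follow the forecaster's thinking. The forecaster reasoned that the alkyne would have to bend and the azide would have to give up its linear conjugation before the new bonds could offer much stabilisation. It reasoned that this cost would make the ring closure sluggish, and that it would fix the height of the barrier above the complex of the two partners. The forecaster expected the difluoromethyl group to make C1 the electrophilic end of the alkyne, which is probably mistaken, as such a group tends to give that role to the far carbon, C7. It mistook N4 for the nucleophilic atom of the azide, which is in fact the substituted nitrogen, N5. On its premises N4-C1 would be the matched pairing, and the forecaster expected that bond to be the shorter of the two at the saddle point. It expected N5-C7 to stay the longer bond, hampered by the aryl ring and the methyl group. The forecaster thought that neither bond could be short yet, because both would end on carbons of an alkyne. The forecaster reasoned that the large release of energy would push the saddle point toward the reactant side. It concluded that the need to distort both partners would keep the transition state central.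

Now the board fills up, and we take things one at a time. For the energies, here the level is ωB97M-V/def2-TZVP//B3LYP-D3(BJ)/def2-SVP in the gas phase, energies are told in electronic energy and a barrier is measured from the complex of the two partners, save where something else is named. Over the whole step we get a reaction energy that comes to -66.7 kcal/mol in electronic energy between the minima at the two ends of the path at ωB97M-V/def2-TZVP//B3LYP-D3(BJ)/def2-SVP in the gas phase. What does the path look like on the way? Along the path the bonds change in one stage. How high is its single saddle point? The calculation finds a barrier of 25.3 kcal/mol in electronic energy above the complex of the two partners at ωB97M-V/def2-TZVP//B3LYP-D3(BJ)/def2-SVP in the gas phase. The blind forecast of 27.0 kcal/mol for the barrier in electronic energy above the complex of the two partners at ωB97M-V/def2-TZVP//B3LYP-D3(BJ)/def2-SVP in the gas phase proved 1.7 kcal/mol too high, which counts as a hit.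

Next come the two forming bonds in the optimised saddle structure. We find N5-C7 at 2.30 Å at the transition state. The forecast of 2.28 Å for N5-C7 proved 0.02 Å too short, which counts as a hit. The partner bond on the board is N4-C1 at 2.09 Å. The forecast of 2.18 Å for N4-C1 proved 0.09 Å too long, which counts as a hit. In the product ring we find N5-C7 at 1.37 Å at the product end of the path and N4-C1 at 1.36 Å.

We now want a second yardstick beside the lengths. The charges are IAO charges and the bond orders are of Wiberg's kind, in the IAO basis, at B3LYP-D3(BJ)/def2-SVP. For the two forming bonds we note N5-C7 with a bond order of 0.23 at the transition state and N4-C1 with a bond order of 0.32. Within the two partners we note N5-N9 with a bond order of 1.40, N9-N4 with a bond order of 2.13 and C7-C1 with a bond order of 2.45. Turning to the frontier orbitals, the gap from the HOMO of partner A to the LUMO of partner B at B3LYP-D3(BJ)/def2-SVP, 7.2 eV, is larger than the gap from the HOMO of partner B to the LUMO of partner A at B3LYP-D3(BJ)/def2-SVP, 5.7 eV. Between the partners, partner B has given up 0.05 e of charge at the transition state, and partner A has taken up 0.05 e of charge at the transition state.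

How far have the forming bonds come? N5-C7 stands at 18% of its change in bond order at the transition state, and N4-C1 stands at 24% of its change in bond order. On average the two forming bonds stand at 21% of their change in bond order. The blind forecast that the transition state would be central does not hold: the transition state is early.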